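`CS[C:1]([O:8][CH2:7][C:5](OC(F)(F)F)=[CH2:9])=[S:6]`

S6-C9 has to form and O8-C7 has to break: that is the bookkeeping of `CS[C:1]([O:8][CH2:7][C:5](OC(F)(F)F)=[CH2:9])=[S:6]>>CS[C:1](=[O:8])[S:6][CH2:9][C:5](OC(F)(F)F)=[CH2:7]`. Read the left side atom by atom. C1 is a carbon with three neighbours: it carries the methylthio group, a single bond to O8 and a double bond to S6. From O8 the chain runs to the methylene carbon C7 and on to C5, which bears the trifluoromethoxy group and a double bond to the methylene end C9.

On the right side S6 links C1 and C9, O8 stands doubly bonded on C1, and the double bond of the chain lies between C5 and C7. In the drawing C1-O8 rises to a double bond and S6-C1 drops to a single bond. At the other end of the chain, C7-C5 rises to a double bond and C5-C9 drops to a single bond. The methylthio group on C1 and the trifluoromethoxy group on C5 stay where they are on both sides. As drawn, from left to right, this step is a concerted [3,3] rearrangement of an O-allylic thiono compound to the S-allylic thiolo compound.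

Follow the chain from S6 through C1, O8, C7 and C5 to C9 and six atoms have been counted. S6 and C9 are the two ends of this chain, and O8-C7 is the bond at its middle. The reacting atoms form a ring of six atoms at the transition state, and the calculation gives that ring a boat shape.

Energies and bond orders now enter. The setting, unless another is named: electronic energy, B3LYP-D3(BJ)/def2-SVP, the gas phase; a barrier is measured from the minimum at the reactant end of the path. By bond order is meant the Wiberg bond order in the IAO basis, by charge the IAO charge.

The pair to watch along the path is S6-C9 and O8-C7. The point at 4% of the stretch of the path in which the bonds change has an electronic energy at B3LYP-D3(BJ)/def2-SVP in the gas phase of 17.3 kcal/mol above the minimum at the reactant end of the path, with 2.75 Å for S6-C9 (bond order 0.06), 1.50 Å for O8-C7 (0.84).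

Where does the transition state lie on this path? The transition state is reached at 36% of the stretch of the path in which the bonds change.

How high does that saddle point stand? The climb to it comes out as a barrier of 28.1 kcal/mol at B3LYP-D3(BJ)/def2-SVP in the gas phase, in electronic energy, above the minimum at the reactant end of the path. Beside that stands a barrier of 33.7 kcal/mol at ωB97M-V/def2-TZVP//B3LYP-D3(BJ)/def2-SVP in the gas phase, in electronic energy, above the minimum at the reactant end of the path.

Does this saddle point count as early, central or late? At the transition state the two forming and breaking bonds stand, on average, at 43% of their change in bond order; under 40% counts as early and over 60% as late, so it is central; the per cent of the stretch measures something else, the place on the way. The path runs in one stage.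

Which lengths and bond orders do S6-C9 and O8-C7 have at the saddle point? The point at 36% of the stretch of the path in which the bonds change has an electronic energy at B3LYP-D3(BJ)/def2-SVP in the gas phase of 28.1 kcal/mol above the minimum at the reactant end of the path, with 2.54 Å for S6-C9 (bond order 0.32), 1.90 Å for O8-C7 (0.43). From the point at 36% of that stretch the energy has 38.9 kcal/mol yet to fall to the minimum at the product end of the path. The step has a reaction energy of -10.8 kcal/mol at B3LYP-D3(BJ)/def2-SVP in the gas phase, in electronic energy, between the minima at the two ends of the path.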